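Of the two new bonds in this step, which has come further at the transition state?

The step as drawn is `CC[C:8]#[C:7]CC.C[B:3](Cl)[Cl:1]>>CC/[C:8](=[C:7](\CC)[Cl:1])[B:3](C)Cl`. As drawn, from left to right, this step is a haloboration of an alkyne, boron and the halogen adding to one side over four centres. Partner A is `CC[C:8]#[C:7]CC`, which bears C7 and C8, and partner B is `C[B:3](Cl)[Cl:1]`, which bears Cl1 and B3.

C7 and C8 each carry an ethyl group and share a triple bond, and B3 carries a methyl group and two chlorines. Cl1 moves from boron to carbon: two bonds form, C8-B3 and C7-Cl1, and one breaks, B3-Cl1. The other chlorine stays on B3, and the C8-C7 triple bond is a double bond in the product. Does boron reach its carbon while Cl1 is still held on boron, or do all three bonds change in lockstep? And what does it take to get both molecules into shape for that?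

The optimised structure at the saddle point has lengths of 1.66 Å for C8-B3 and 2.45 Å for C7-Cl1 and 1.99 Å for B3-Cl1 at the transition state. Set beside that stand B3-Cl1 at 1.77 Å at the reactant end of the path and C7-Cl1 at 1.80 Å at the product end of the path.

How far has each bond come? Bond orders are Wiberg bond orders in the IAO basis and charges are IAO charges, at B3LYP-D3(BJ)/def2-SVP. At the transition state, C8-B3 is further along than C7-Cl1. In numbers, C8-B3 has made 75% of its change in bond order at the transition state, and C7-Cl1 has made 26% of its change in bond order. On the breaking side, B3-Cl1 has made 40% of its change in bond order. As for the sequence, along the path C7-Cl1 lags behind C8-B3, and along the path B3-Cl1 and C7-Cl1 change together. This is a central transition state, and the path has a single stage.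

Which partner gives up electrons on the way there? Here partner A has given up 0.37 e of charge at the transition state, and partner B has taken up 0.37 e of charge at the transition state.

How high is the climb? What follows is free energy (low modes after Grimme, 1 atm) at ωB97M-V/def2-TZVP on geometries from B3LYP-D3(BJ)/def2-SVP in the gas phase, with each barrier counted from the complex of the two partners, wherever nothing else is named. The step then needs a barrier that comes to 19.0 kcal/mol above the complex of the two partners, in free energy (low modes after Grimme, 1 atm) at ωB97M-V/def2-TZVP//B3LYP-D3(BJ)/def2-SVP in the gas phase.

What does bending each partner cost, and what pays for it? The 21.7 kcal/mol of electronic energy to distort partner A, the 31.1 kcal/mol of electronic energy to distort partner B and the electronic interaction energy of -45.4 kcal/mol between them add up to the barrier of 7.4 kcal/mol in electronic energy above the separated molecules at B3LYP-D3(BJ)/def2-SVP in the gas phase.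

Where does the step end? The path closes with a reaction energy that comes to 1.3 kcal/mol between the minima at the two ends of the path, in free energy (low modes after Grimme, 1 atm) at ωB97M-V/def2-TZVP//B3LYP-D3(BJ)/def2-SVP in the gas phase.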